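`C=C[N:1]=[N+:6]=[N-:4].FC(F)[C:5]#[CH:9]>>C=C[n:1]1[n:6][n:4][c:5](C(F)F)[cH:9]1`

`C[N:1]=[N+:6]=[N-:4].FC(F)[C:5]#[CH:9]>>C[n:1]1[n:6][n:4][c:5](C(F)F)[cH:9]1`

One class holds both reactions shown: taken from left to right as drawn, either one is a 1,3-dipolar cycloaddition of an azide to an alkyne.

In both the vinyl member and the methyl member, the alkyne on the left-hand side is the same molecule: C9 bears a hydrogen and C5 bears a difluoromethyl group. Beside it stands an azide, a chain of the three nitrogen atoms N1, N6 and N4, drawn with a positive formal charge on N6 and a negative one on N4. Each left-hand side thus holds two separate molecules, and each right-hand side holds one. That molecule contains a five-membered ring of three nitrogen atoms and two carbon atoms, running N1, N6, N4, C5, C9 and back to N1. The right-hand side has two bonds that the left-hand side lacks: N1-C9 and N4-C5. Gone are the triple bond between C9 and C5 and the double bond between N1 and N6; C9-C5 and N1-N6 are ring bonds on the right-hand side. The one group that is changed is the group on N1: a vinyl group in the vinyl member, a methyl group in the methyl member. On the left-hand side it stands on the azide atom N1, and on the right-hand side on the ring atom N1. It therefore sits directly on an atom that gains a new bond, N1-C9.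

Two reaction energies within 1.0 kcal/mol of each other are too close to call; otherwise the more negative one is named as the lower; reactants and products keep the structures optimised at B3LYP-D3(BJ)/def2-SVP, at whichever level their energy is computed; neither the kind of energy nor the medium changes: each number is an electronic reaction energy in the gas phase; right-hand side less left-hand side, taken between the separate, relaxed molecules of the two sides: that is either member's reaction energy.

For the reaction energy at B3LYP-D3(BJ)/def2-SVP the calculation returns -76.4 kcal/mol for the vinyl member and -80.1 kcal/mol for the methyl member: the methyl member is lower in reaction energy by 3.7 kcal/mol.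

At ωB97M-V/def2-TZVP, -76.7 kcal/mol is computed as the reaction energy of the vinyl member, -80.3 kcal/mol as that of the methyl member; the difference comes to 3.6 kcal/mol, and the lower value belongs to the methyl member.

The difference, the methyl member's reaction energy less the vinyl member's, is what a formal exchange would cost or give: the methyl member's reaction forwards together with the vinyl member's backwards.

As the level changes, the vinyl member's reaction energy shifts by -0.3 kcal/mol, the methyl member's by -0.2 kcal/mol; the difference was -3.7 kcal/mol and becomes -3.6 kcal/mol: a change of 0.1 kcal/mol.

From 327 reactions of this class 420 pairs were formed and counted: the median sizes are 0.6 kcal/mol for the shift of a reaction energy and 0.4 kcal/mol for the change of a difference; in eight pairs out of ten the change stays at 0.8 kcal/mol or less; a lower member can be named at B3LYP-D3(BJ)/def2-SVP in 264 pairs: at ωB97M-V/def2-TZVP the same member is lower in 237, the other in none, and the call is too close in 27; this pair is part of that count.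

If the pair is a new one of this class, the difference at B3LYP-D3(BJ)/def2-SVP is kept as the estimate at ωB97M-V/def2-TZVP, with 0.8 kcal/mol either way covering eight cases out of ten; of the 264 ranked pairs the ranking survives in 237; for a single reaction energy the median shift is 0.6 kcal/mol, above the difference's 0.4 kcal/mol yet under two times that; the accuracy of either level is not what these counts test.

This pair's own difference changes by 0.1 kcal/mol between the two settings, within the rule's 0.8 kcal/mol; the methyl member stays the lower member, at B3LYP-D3(BJ)/def2-SVP and at ωB97M-V/def2-TZVP.

How often such an estimate holds was counted on some computed cases of the class; for further cases it may hold less often.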